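The groups on and next to the reacting atoms can be read straight from the drawn reaction: `C[CH:4]=[C:3]=O.CC(C)(C)C=[C:8]=[O:2]>>CC(C)(C)/C=[C:8]1/[C@@H:4](C)[C:3](=O)[O:2]1`. As drawn, from left to right, this step is a [2+2] cycloaddition of two ketenes to a 4-alkylidene beta-lactone (the diketene type). The partner on the left, methylketene `C[CH:4]=[C:3]=O`, carries a methyl group and a hydrogen on its terminal carbon C4, and C4 is doubly bonded to the central ketene carbon C3. Besides C4, the carbon C3 bears a single doubly bonded oxygen and no substituent. The partner on the right, tert-butylketene `CC(C)(C)C=[C:8]=[O:2]`, has its central ketene carbon C8 doubly bonded to the oxygen O2 on one side and to a methine carbon on the other. That methine carbon stands next to C8 and bears a hydrogen and the tert-butyl group. The methyl group therefore sits directly on a reacting atom, whereas the tert-butyl group sits one atom away from C8. Two bonds form. C4-C8 joins the terminal carbon of methylketene to the central carbon of tert-butylketene, and C3-O2 joins the central carbon of methylketene to the oxygen of tert-butylketene. C4-C3 drops to a single bond, and C8-O2 drops to a single bond. No bond breaks outright in the drawing. The double bond between C8 and the methine carbon stays in place, and C3 keeps its doubly bonded oxygen as the lactone carbonyl. The product `CC(C)(C)/C=[C:8]1/[C@@H:4](C)[C:3](=O)[O:2]1` holds a four-membered ring, which runs through C8, C4, C3 and O2. In this ring C4 carries the methyl group and a hydrogen and is drawn with a defined configuration. C8 carries the exocyclic double bond to the methine carbon, drawn with a defined geometry, and the tert-butyl group stands at the far end of that double bond. O2 is the ring oxygen between C3 and C8. How far have C4-C8 and C3-O2 come at the saddle point of this step, and where does that place the step among its like? A bond's progress is the share made of its change in Wiberg bond order from end to end of the path; the energies, electronic, in the gas phase, at B3LYP-D3(BJ)/def2-SVP, count from the complex of the two partners. 21.0 kcal/mol up to the saddle point, -26.5 kcal/mol from end to end of the path. The saddle point has C4-C8 at 1.68 Å (bond order 0.68) and C3-O2 at 2.44 Å (bond order 0.13). At the saddle point the two forming bonds have come 41% of their way on the mean; its class, 251 steps computed alike, has a median of 33%, with eight of ten from 26% to 44%: this step lies inside that span. Up to a reaction energy of -30.8 kcal/mol, their median, these steps make up the more downhill half, with saddle points at a median of 28%; the other half at 39%: in this class the bonds have come less far at the saddle points of the more downhill steps; this step is of the less downhill half. Three classes computed alike, in the order of their median reaction energies, each with that median and with the median of how far the bonds have come at its saddle points: a 1,3-dipolar cycloaddition of a nitrile imine to an alkyne, 149 steps: -107.9 kcal/mol, 15%; this step's class, 251 steps: -30.8 kcal/mol, 33%; a loss of carbon monoxide from a pyrrole-2,3-dione to an imidoylketene, 49 steps: +39.7 kcal/mol, 75%. Over the steps of this step's class the bond in C4-C8's place is the further along at the saddle point in 97 of every 100, the one in C3-O2's place in 0; in 3 the two are level or no call can be made; in this step C4-C8 is the further along. On a next step of this step's class allow for 11 points to either side of the class's median: eight of ten or more of its steps lie within that; less far the more downhill that next step is. At the more reliable ωB97M-V/def2-TZVP the median reaction energy for the loss of carbon monoxide from a pyrrole-2,3-dione to an imidoylketene would be about +31 kcal/mol in place of +39.7 kcal/mol.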